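Reaction for these notes: `C/[CH:4]=[N+:9](/C)[O-:3].C/[N:5]=[CH:1]/CC(F)F>>C[C@H:4]1[N:9](C)[O:3][N:5](C)[C@H:1]1CC(F)F`. On the left, C4 of the nitrone carries a methyl group and a hydrogen, and N9, with the formal plus charge, carries a methyl group and O3, with the formal minus charge. In the imine, N5 carries a methyl group, and C1 carries a hydrogen and a methylene group leading on to a difluoromethyl group. Both carbons that meet, C4 and C1, hold one hydrogen and one carbon substituent.

As drawn, from left to right, this step is a 1,3-dipolar cycloaddition of a nitrone to an imine. This way round is computed here as a rival to the other one; whether partners of these two kinds take it in an experiment is not said here.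

As drawn, C4-C1 forms and O3-N5 forms, while C4-N9 drops to a single bond and C1-N5 drops to a single bond. The product ring runs C4, N9, O3, N5, C1. The saddle point on this path has the endo shape.

What is "the barrier" of that one saddle point? In which kind of energy, and counted from where? How far apart do those choices put the numbers?

Home base for these notes: what follows is electronic energy at ωB97M-V/def2-TZVP on geometries from B3LYP-D3(BJ)/def2-SVP in the gas phase wherever nothing else is named, with each barrier counted from the separated molecules. On that footing the step has a barrier of 29.6 kcal/mol in electronic energy above the separated molecules at ωB97M-V/def2-TZVP//B3LYP-D3(BJ)/def2-SVP in the gas phase.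

Now the kinds of energy, one at a time. Zero-point energy is the vibrational energy a molecule keeps even in its lowest vibrational state. With that term the step shows a barrier of 31.4 kcal/mol in electronic energy with zero-point energy above the separated molecules at ωB97M-V/def2-TZVP//B3LYP-D3(BJ)/def2-SVP in the gas phase. The next rung is a barrier of 30.5 kcal/mol in enthalpy above the separated molecules at ωB97M-V/def2-TZVP//B3LYP-D3(BJ)/def2-SVP in the gas phase. The first free-energy entry is a barrier of 45.2 kcal/mol in free energy (harmonic, 1 atm) above the separated molecules at ωB97M-V/def2-TZVP//B3LYP-D3(BJ)/def2-SVP in the gas phase. Swapping the treatment of the soft vibrations gives a barrier of 45.5 kcal/mol in free energy (low modes after Grimme, 1 atm) above the separated molecules at ωB97M-V/def2-TZVP//B3LYP-D3(BJ)/def2-SVP in the gas phase. Changing the standard state on the harmonic entry brings a barrier of 43.3 kcal/mol in free energy (harmonic, 1 M) above the separated molecules at ωB97M-V/def2-TZVP//B3LYP-D3(BJ)/def2-SVP in the gas phase. The same change on the other treatment brings a barrier of 43.6 kcal/mol in free energy (low modes after Grimme, 1 M) above the separated molecules at ωB97M-V/def2-TZVP//B3LYP-D3(BJ)/def2-SVP in the gas phase.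

Where does the count start? The two partners also form a complex, which serves as a second zero. On that zero the same saddle point has a barrier of 35.3 kcal/mol in electronic energy above the complex of the two partners at ωB97M-V/def2-TZVP//B3LYP-D3(BJ)/def2-SVP in the gas phase. The free-energy entry there is a barrier of 39.4 kcal/mol in free energy (harmonic, 1 M) above the complex of the two partners at ωB97M-V/def2-TZVP//B3LYP-D3(BJ)/def2-SVP in the gas phase.

How far apart are the two zeros with the method used for the geometries? Counted from the complex of the two partners the barrier in electronic energy at B3LYP-D3(BJ)/def2-SVP in the gas phase is 9.3 kcal/mol higher than counted from the separated molecules. Keep basis-set superposition in mind: with a double-zeta basis, partners that sit close use each other's basis functions, so the complex and the saddle point both come out a few kcal/mol too low relative to the separated molecules.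

Where does the step lead? The step has a reaction energy of 14.7 kcal/mol in electronic energy between the minima at the two ends of the path at B3LYP-D3(BJ)/def2-SVP in the gas phase. It also has a reaction energy of 8.9 kcal/mol in electronic energy between the minima at the two ends of the path at ωB97M-V/def2-TZVP//B3LYP-D3(BJ)/def2-SVP in the gas phase.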